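`CC[c:4]1o[cH:6][cH:1][cH:3]1.CC(=O)/[CH:8]=[CH:9]/Cl>>CC[C@@:4]12O[C@@H:6]([CH:1]=[CH:3]1)[C@@H:8](C(C)=O)[C@@H:9]2Cl`

`Br[c:4]1o[cH:6][cH:1][cH:3]1.CC(=O)/[CH:8]=[CH:9]/Cl>>CC(=O)[C@H:8]1[C@@H:6]2O[C@@:4](Br)([CH:3]=[CH:1]2)[C@@H:9]1Cl`

Read from left to right, both reactions drawn here are of one class: each is a Diels-Alder reaction.

One thing differs between the two structures: the ethyl member carries an ethyl group on C4 of the furan, and the bromo member carries a bromine atom there. Everything else is shared. The diene in each case is a furan, a five-membered ring of C4, C3, C1, C6 and one oxygen, with that oxygen bonded to both C4 and C6. The partner in each case is the same alkene, with an acetyl group on C8 and a chlorine atom on C9, the two trans across the double bond.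

In both reactions, two bonds form: C4-C9 and C6-C8. No bond breaks as drawn. C4-C3, C1-C6 and C9-C8 each drop to a single bond, and C3-C1 rises to a double bond. The changed group sits on a reacting atom: C4 is a diene terminus and takes the new bond to C9. Each product is bicyclic, a six-membered carbon ring of C4, C3, C1, C6, C8 and C9 with the oxygen as a bridge between C4 and C6. In the product, C4 bears the ethyl group or the bromine atom, C8 the acetyl group and C9 the chlorine atom.

The numbers compared are electronic energies in the gas phase; both levels are asked on one set of geometries, optimised at B3LYP-D3(BJ)/def2-SVP; both members' barriers are counted from the separated molecules; no lower barrier is named where the two lie within 1.0 kcal/mol.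

For the ethyl member the barrier at B3LYP-D3(BJ)/def2-SVP is 15.2 kcal/mol, for the bromo member it is 16.8 kcal/mol, a gap of 1.6 kcal/mol with the ethyl member as the lower.

At B3LYP-D3(BJ)/def2-TZVP the calculation gives 19.6 kcal/mol for the ethyl member and 20.7 kcal/mol for the bromo member: the ethyl member has the lower one, by 1.1 kcal/mol.

From B3LYP-D3(BJ)/def2-SVP to B3LYP-D3(BJ)/def2-TZVP the ethyl member's barrier moves by +4.4 kcal/mol and the bromo member's by +3.9 kcal/mol; the gap between the two, counted as the bromo member's barrier less the ethyl member's, changes from +1.6 kcal/mol to +1.1 kcal/mol, by 0.5 kcal/mol.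

Taking the counted pairs of the class together, 3,505 pairs of 3,749 reactions, a gap moves by 0.3 kcal/mol in the median where a barrier moves by 4.1 kcal/mol (sizes alone), and by 0.7 kcal/mol or less in eight pairs of ten; 2,051 of the pairs have a gap that is called at B3LYP-D3(BJ)/def2-SVP: at B3LYP-D3(BJ)/def2-TZVP the order is kept in 1,809 of these, turned round in 2 and too close to call in 240; this pair is among those counted.

With a further pair of the class in view, the gap at B3LYP-D3(BJ)/def2-TZVP is estimated as the gap at B3LYP-D3(BJ)/def2-SVP, plus or minus 0.7 kcal/mol in eight cases of ten; a barrier by itself moves by 4.1 kcal/mol in the median, at least twice as far as a gap (0.3 kcal/mol); none of these numbers says how accurate either level is.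

The gap of this pair moves by 0.5 kcal/mol, which lies within the 0.7 kcal/mol of eight in ten; and the order stands: the lower barrier is the ethyl member's at B3LYP-D3(BJ)/def2-SVP and at B3LYP-D3(BJ)/def2-TZVP.

How often such an estimate holds was counted on some computed cases of the class; for further cases it may hold less often.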